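The bonds that have to be made and broken are named by the atom labels of the reaction as drawn: `CO[C@:10]12[CH:6]=[CH:4][C@H:1]([CH2:9][CH2:11]1)[CH:3]=[C:5]2C#N>>CO[c:10]1[cH:6][cH:4][cH:1][cH:3][c:5]1C#N.[CH2:9]=[CH2:11]`. The step drawn here, read from left to right, is a retro-Diels-Alder loss of an alkene from a bicyclooctadiene to an arene. C10-C11 and C1-C9 are the two bonds that break, and C9-C11 rises to a double bond. On the left stands one molecule, a bicyclooctadiene with C10 and C1 as its bridgeheads. Three bridges join these two atoms: C6 and C4, linked by a double bond; C5 and C3, linked by a double bond; and the saturated pair C11 and C9. Each pair of bridges closes a six-membered ring. C10 carries a methoxy group and C1 a hydrogen. C5, bonded to C10, carries a cyano group. C9 and C11 are methylene carbons. On the right stand two molecules. One is a benzonitrile with a methoxy group on the neighbouring ring carbon, and its ring holds C10, C6, C4, C1, C3 and C5. The other is ethene, built from C9 and C11. C10-C6, C10-C5, C4-C1 and C1-C3, single bonds on the left, gain double-bond character in the arene ring. C6-C4 and C3-C5, the double bonds on the left, are ring bonds of the arene on the right. The geometries come from B3LYP-D3(BJ)/def2-SVP and stay the same at both levels; electronic energies in the gas phase are used throughout; a reaction energy is the difference between the separate, relaxed molecules of the two sides. At B3LYP-D3(BJ)/def2-SVP this step's reaction energy is -5.8 kcal/mol; at ωB97M-V/def2-TZVP it is -0.9 kcal/mol: the reaction energy shifts by +4.9 kcal/mol. For this class (174 counted steps), the median shift is +3.6 kcal/mol, with eight of ten between +2.5 kcal/mol and +5.3 kcal/mol; this step, one of those counted, lies inside that span. For a further step in this class, its reaction energy at B3LYP-D3(BJ)/def2-SVP plus 3.6 kcal/mol stands for the one at ωB97M-V/def2-TZVP, with a margin of 1.7 kcal/mol, as far as that span reaches from the median; what the margin covers is the shift's spread among the counted steps, not the error of either level. Applied to this step, the rule turns -5.8 kcal/mol into -2.2 kcal/mol (plus 3.6 kcal/mol); the calculation at ωB97M-V/def2-TZVP has -0.9 kcal/mol; the difference, 1.3 kcal/mol, is inside the margin; the rule aside, 4.9 kcal/mol separates the value at B3LYP-D3(BJ)/def2-SVP from the value at ωB97M-V/def2-TZVP.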